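Two groups sit on the ring double bond in `COC(=O)[C:7]1=[C:2](C2CC2)[CH2:4][S:6](=O)(=O)[CH2:5]1>>COC(=O)[C:7]([C:2](C1CC1)=[CH2:4])=[CH2:5].O=[S:6]=O`: a methyl ester on C7 and a cyclopropyl group on C2. Neither of these two ring carbons carries a hydrogen. The other two ring carbons, C4 and C5, are plain methylene groups, and each is bonded to S6, which carries two oxygens. C4 is the neighbour of C2 and C5 is the neighbour of C7, so the cyclopropyl group stands next to one methylene and the ester stands next to the other.

As drawn, from left to right, this step is a cheletropic loss of sulfur dioxide from a 3-sulfolene to a diene.

The reactant is a five-membered ring of one sulfur and four carbons, with one carbon-carbon double bond in it. The sulfur is two bonds away from each end of that double bond. Now count the atoms across the arrow. The sulfur leaves with its two oxygens as sulfur dioxide, the five-membered ring is gone, and all the remaining atoms stay in one molecule. The two bonds that break are C4-S6 and C5-S6. S6 begins bonded to two carbons and two oxygens and ends bonded to the two oxygens alone.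

The four carbons C4, C2, C7 and C5 are already connected in the reactant, so no pair of atoms that were apart becomes bonded. What changes along that carbon chain is where the double bonds are. C4-C2 rises to a double bond. C7-C5 rises to a double bond. C2-C7 drops to a single bond.

In the product, those four carbons make a chain of two double bonds joined by one single bond, with methylene ends at C4 and C5. The ester stays on C7 and the cyclopropyl group stays on C2, and neither group changes a bond in this step. The carbon of the ester group is bonded directly to C7, which puts the ester on the inner carbon of one double bond. The cyclopropyl group stands on the inner carbon of the other, and the two outer carbons carry hydrogens alone.

A bond's progress is the share made of its change in Wiberg bond order from end to end of the path; the energies, electronic, in the gas phase, at B3LYP-D3(BJ)/def2-SVP, count from the minimum at the reactant end of the path. This step's barrier is 23.0 kcal/mol and its reaction energy +7.0 kcal/mol. At the saddle point C4-S6 measures 2.16 Å (bond order 0.43) and C5-S6 measures 2.50 Å (bond order 0.25). At the saddle point the two breaking bonds have come 56% of their way on the mean; its class, 408 steps computed alike, has a median of 54%, with eight of ten from 50% to 58%: this step lies inside that span. Cut in two at their median reaction energy, +1.1 kcal/mol, these steps stand so: the half with the lower reaction energies has its saddle points at a median of 54%, the other half at 55%: within a point of each other: in this class the two halves do not part; this step is of the half with the higher reaction energies. Its class beside two others computed alike, in the order of their median reaction energies; each gives that median and the median of how far the bonds have come at the saddle points: a Diels-Alder reaction, 3,848 steps: -34.9 kcal/mol, 35%; a Wolff rearrangement, 90 steps: -23.2 kcal/mol, 40%; this step's class, 408 steps: +1.1 kcal/mol, 54%. Within 4 points of the median of this step's class: there lie eight of ten or more of its steps, and so much a next step of the class has to allow for. The def2-SVP basis is too small for the bonds of oxidised sulfur. On the same geometries the more reliable ωB97M-V/def2-TZVP gives this step a barrier of 37.7 kcal/mol and a reaction energy of +18.9 kcal/mol. At ωB97M-V/def2-TZVP the median reaction energy for this step's class would be about +14 kcal/mol in place of +1.1 kcal/mol. At ωB97M-V/def2-TZVP the median reaction energy for the Wolff rearrangement would be about -33 kcal/mol in place of -23.2 kcal/mol.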